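How close must the isopropyl radical come to this substrate's double bond, and how much energy does that closeness cost?

The step as drawn is `c1ccc(OC)c(N(C(=O)CCl)[C:5](c2ccccc2)=[CH2:6])c1.C[CH:1]C>>c1([C:5]([CH2:6][CH:1](C)C)N(c2c(OC)cccc2)C(=O)CCl)ccccc1`. The change drawn is an attack of a carbon radical on the unsubstituted end of a vinyl arene.

Which bonds change? C1, the radical carbon, carries two methyl groups and one hydrogen; C6, the methylene carbon, carries two hydrogens. One bond forms between them, C6-C1, and none breaks. C6-C5, drawn double in the substrate, becomes single in the product, where the radical carbon is C5.

What sits next to the reacting atoms? In the substrate, C5 is the one carbon neighbour of C6. C5 bears a phenyl ring and the nitrogen. That nitrogen in turn bears a chloroacetyl group and a phenyl ring with a methoxy group on the carbon beside the attachment. These groups stand unchanged in the drawn product.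

How long is the forming bond at the transition state, and what length has the double bond there? The computation yields C6-C1 at 2.33 Å at the transition state, beside C6-C5 measuring 1.35 Å in the transition state.

How do those lengths compare with the two sides of the step? For comparison, the double bond shows C6-C5 measuring 1.33 Å at the start of the path. The new bond appears as C6-C1 at 1.54 Å at the end of the path, alongside C6-C5 at 1.50 Å in the path's last minimum.

How much energy does the transition state demand? For the energies here, barriers count from the complex of the two partners, as gas-phase electronic energy. The source of both geometries and energies is OrbMol v2, which is a neural network potential. This step has a barrier of 3.6 kcal/mol. The barrier starts from a single arrangement and conformer of the partners, and a lower one may exist.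

Where does the step finish? Overall it shows a reaction energy of -32.5 kcal/mol, between the minima at either end. The potential imitates ωB97M-V in def2-TZVPD.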